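`C[B:7](C)[O:3][CH:9]=[CH2:5].CC(C)(Cl)[CH:6]=[O:8]`

Start with the ring of six reacting atoms in which the bonds change: B7, O3, C9, C5, C6 and O8, all labelled in the reaction as drawn, `C[B:7](C)[O:3][CH:9]=[CH2:5].CC(C)(Cl)[CH:6]=[O:8]>>CC(C)(Cl)[C@H:6]([CH2:5][CH:9]=[O:3])[O:8][B:7](C)C`. As drawn, from left to right, this step is an aldol addition of a boron enolate to an aldehyde over a ring of six in which boron passes from the enolate's oxygen to the aldehyde's.

What do you have on the left? The enolate has B7 bound to O3, and B7 also carries two methyl groups. O3 stands on C9, and C9 is joined by a double bond to C5, a methylene end. The aldehyde has a double bond between C6 and O8, and C6 carries one hydrogen and a carbon that bears chlorine and two methyl groups.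

And on the right? You find one molecule, which holds every atom of the two on the left. Which bonds are new? There are two: C5-C6 forms between the methylene end and the aldehyde's carbon, and B7-O8 forms between boron and the aldehyde's oxygen. Which bond is gone? O3-B7 breaks, and that is the one bond lost outright. Three further bonds change as drawn: C5-C9 drops to a single bond, C9-O3 rises to a double bond, and O8-C6 drops to a single bond. C9 and O3 now make up an aldehyde group, and C6 is drawn as a stereocentre with one defined configuration.

Each reaction energy is the difference between the separate, relaxed molecules of the two sides: what the product side has, less what the reactant side has; throughout this class two molecules become one; geometries, harmonic frequencies and energies are all computed at B3LYP-D3(BJ)/def2-SVP in the gas phase; each species counts as an ideal gas at 1 atm, 298.15 K; what is called the entropy term is minus the temperature times the change of entropy: plus where entropy is lost, minus where it is gained. For this step the calculation gives a reaction energy of -30.0 kcal/mol in electronic energy and of -13.1 kcal/mol in free energy: its correction is +16.9 kcal/mol. +14.2 kcal/mol is the entropy term by itself: two freely moving molecules have become one, which trades translation and rotation for vibration; what is left of the correction, +2.7 kcal/mol, is zero-point energy and thermal enthalpy. Over all 30,148 computed steps in which two molecules become one, whatever their class, none larger than 28 non-hydrogen atoms, +18.1 kcal/mol is the median correction, and from +16.0 kcal/mol to +19.8 kcal/mol lie four in five; so the rule by the count of molecules reads, for a step of no known class: its electronic reaction energy plus 18.1 kcal/mol, with 2.1 kcal/mol as the margin. The margin is too narrow for some kinds of joining, though, whose correction is only about 15 kcal/mol. The 70 steps counted for this class have their median correction at +16.3 kcal/mol, and four in five of the corrections lie between +15.0 kcal/mol and +16.9 kcal/mol; the step told here stands at the upper end of that range. The reaction energy in free energy of a further step of this class is estimated as its electronic reaction energy plus 16.3 kcal/mol, the margin being 1.3 kcal/mol, and at least four in five of the counted corrections lie that near the median; such a margin covers the correction alone and says nothing of how accurate either reaction energy is. On this step, by the count of molecules alone, -30.0 kcal/mol plus 18.1 kcal/mol gives -11.9 kcal/mol, which lies 1.2 kcal/mol from the computed -13.1 kcal/mol: inside the count's margin of 2.1 kcal/mol. The class's rule, worked likewise: -30.0 kcal/mol plus 16.3 kcal/mol gives -13.7 kcal/mol, and that lies 0.6 kcal/mol from the computed -13.1 kcal/mol, inside the class's margin of 1.3 kcal/mol; of the two the class's rule lands nearer.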